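The methoxy member: `COC(=O)C[N+:1](=[CH2:2])[O-:5].CO[CH:7]=[CH2:3]>>COC(=O)C[N:1]1[CH2:2][C@@H:7](OC)[CH2:3][O:5]1`

The methyl member: `COC(=O)C[N+:1](=[CH2:2])[O-:5].C[CH:7]=[CH2:3]>>COC(=O)C[N:1]1[CH2:2][C@H:7](C)[CH2:3][O:5]1`

Each of the two reactions drawn here, read from left to right, is a 1,3-dipolar cycloaddition of a nitrone to an alkene.

Same in both: the nitrone partner and the bond changes. In the nitrone, N1 is formally positive, double-bonded to the methylene carbon C2 and single-bonded to the formally negative oxygen O5. N1 also carries a methylene that bears the methyl ester group. The alkene partner has a double bond between C7 and C3, with C3 as its terminal methylene. Two bonds form: C2-C7 and O5-C3. C2-N1 drops to a single bond, and so does C7-C3. No bond breaks as drawn.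

The alkene partner is where the two differ. In the methoxy member it is methyl vinyl ether, with a methoxy group attached to C7 through its oxygen. In the methyl member it is propene, with a methyl group on C7. C7 is one end of the new C2-C7 bond, so the varied group stands directly on an atom that gains a bond.

Each product is a neutral five-membered isoxazolidine, with the ring running N1, C2, C7, C3, O5 and back to N1. C7 is its drawn stereocentre.

Both levels use one set of geometries, optimised at B3LYP-D3(BJ)/def2-SVP; the numbers compared are electronic energies in the gas phase; which barrier is the lower is said only for gaps over 1.0 kcal/mol; both members' barriers are counted from the separated molecules. Each member's transition state is the exo one; the endo paths are not compared here.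

For the methoxy member the barrier at B3LYP-D3(BJ)/def2-SVP is 12.1 kcal/mol, for the methyl member it is 7.6 kcal/mol: the methyl member has the lower barrier, by 4.5 kcal/mol.

The methoxy member comes to a barrier of 17.4 kcal/mol at B3LYP-D3(BJ)/def2-TZVP, the methyl member to one of 12.5 kcal/mol, a gap of 4.9 kcal/mol with the methyl member as the lower.

The methoxy member's barrier moves by +5.3 kcal/mol from B3LYP-D3(BJ)/def2-SVP to B3LYP-D3(BJ)/def2-TZVP, the methyl member's by +4.9 kcal/mol; the gap, the methyl member's barrier less the methoxy member's, goes from -4.5 kcal/mol to -4.9 kcal/mol: a move of 0.4 kcal/mol.

With 436 pairs of 554 reactions of this class counted, a barrier's move has a median size of 5.5 kcal/mol, a gap's move one of 0.5 kcal/mol, and eight of ten gaps move by no more than 1.0 kcal/mol; of the 321 pairs with a called gap at B3LYP-D3(BJ)/def2-SVP the order is the same at B3LYP-D3(BJ)/def2-TZVP for 289, the other way round for 2 and too close to call for 30; the class's count takes in this pair too.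

For a further pair of this class, the gap at B3LYP-D3(BJ)/def2-TZVP is estimated as the gap at B3LYP-D3(BJ)/def2-SVP, plus or minus 1.0 kcal/mol in eight cases of ten; against a gap's 0.5 kcal/mol, a barrier's own median move is 5.5 kcal/mol: twice as much or more; none of these numbers says how accurate either level is.

Here the gap moves by 0.4 kcal/mol, which is within the allowance of 1.0 kcal/mol; the pair's order holds: the methyl member has the lower barrier at B3LYP-D3(BJ)/def2-SVP and at B3LYP-D3(BJ)/def2-TZVP.

How often such an estimate holds was counted on some computed cases of the class; for further cases it may hold less often.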